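`C[C:5]#[N+:1][O-:8].CC(=O)C1=CC(=O)[CH:9]=[CH:3]C1=O`

Five atoms make up the ring in which the bonds change: C5, N1 and O8 from one molecule, C9 and C3 from the other. The first molecule is acetonitrile oxide, `C[C:5]#[N+:1][O-:8]`, a chain in which C5 carries a methyl group and is triple-bonded to N1. N1 bears a formal positive charge and O8, at the end of the chain, a formal negative one. The second molecule is a benzoquinone with an acetyl group, `CC(=O)C1=CC(=O)[CH:9]=[CH:3]C1=O`. Its six-membered ring holds two ketone carbonyl groups and two carbon-carbon double bonds. C9 and C3 are the two ring carbons of the double bond with one hydrogen on each end, and each of them stands next to a ring carbonyl carbon. The other double bond joins the ring carbon that bears the acetyl group to a ring carbon with one hydrogen. One ring carbonyl carbon lies between C3 and the acetyl-bearing carbon.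

In the reaction the new bond C5-C9 forms, the new bond O8-C3 forms, C9-C3 drops to a single bond, and C5-N1 drops to a double bond. The product is `CC(=O)C1=CC(=O)[C@@H:9]2[C:5](C)=[N:1][O:8][C@@H:3]2C1=O`. A five-membered ring containing the nitrogen and the oxygen is now fused to the six-membered ring, and the two rings share C9 and C3. Each of these two carbons keeps its hydrogen and is drawn as a stereocentre. The methyl group stays on C5, and the formal charges are gone. Both ring carbonyl groups remain in place beside the fusion carbons. The acetyl group stays on its ring carbon, which is still part of the remaining ring double bond.

This reaction's class has a card, which rests on 54 reactions of our own computing; each is, as drawn, a 1,3-dipolar cycloaddition of a nitrile oxide to an alkene, and has a path that joins its two ends; all of them pair a nitrile oxide with a doubly activated cyclic alkene. A barrier counts from the separated molecules; all energies are electronic, at ωB97M-V/def2-TZVP//B3LYP-D3(BJ)/def2-SVP in the gas phase. Eight of ten barriers of the card lie between 5.1 kcal/mol and 12.6 kcal/mol; the median is 7.4 kcal/mol. Tried on its own members, each left out in turn, the median of the others misses the calculated barrier by 2.3 kcal/mol on the mean; 56% of these estimates lie within two kcal/mol. Made without this reaction, the estimate is 7.5 kcal/mol. The barrier from the calculation itself is 6.7 kcal/mol. Among the card's barriers this one lies inside the span that holds eight of ten. The estimate is 0.8 kcal/mol too high; this miss is smaller than the card's mean error, 2.3 kcal/mol. At the saddle point, C5-C9: between 2.11 Å and 2.24 Å in eight of ten of the card's reactions, 2.17 Å by the card's estimate, 2.14 Å in the calculation; O8-C3: between 2.20 Å and 2.38 Å in eight of ten of the card's reactions, 2.29 Å by the card's estimate, 2.23 Å in the calculation. By how far its bonds have changed, this is an early transition state.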